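As drawn in `COC(C)(C)[CH:3]=[O+:8][BH-:4](C)C>>COC(C)(C)[CH2:3][O:8][B:4](C)C`, the formyl carbon C3 carries one hydrogen and stands next to a quaternary carbon that bears a methoxy group and two methyl groups. The carbonyl oxygen O8 is joined to C3 by a double bond and to the boron atom B4 by a single bond, and it carries a formal positive charge. B4 bears two methyl groups and the hydrogen H4, and it carries a formal negative charge. The reactant is a single neutral molecule, the adduct of an aldehyde with dimethylborane, in which the two opposite formal charges stand on the neighbouring atoms O8 and B4. In this step H4 passes from boron to the formyl carbon: the B4-H4 bond breaks and the new bond H4-C3 forms. C3-O8 drops to a single bond. In the neutral product, C3 is a methylene carbon with two hydrogens, O8 carries no formal charge, and B4 has three substituents, its two methyl groups and O8.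

For this reaction's class there is a card (a summary in numbers, counted over reactions of one class), made from 44 reactions that we computed ourselves; as drawn, each is a hydride shift from boron to carbon in the Lewis adduct of a borane and a carbonyl compound; without exception they start from the adduct of formaldehyde, an aldehyde whose formyl group stands on a saturated carbon, methyl glyoxylate, or a ketone, and borane or dimethylborane, and have their barrier counted from that adduct, not from the free reactants. At ωB97M-V/def2-TZVP//B3LYP-D3(BJ)/def2-SVP in the gas phase, all energies are electronic; a barrier counts from the minimum at the reactant end of the path. Half of the card's barriers lie under 13.2 kcal/mol, half over it; the middle eight tenths reach from 11.0 kcal/mol to 14.8 kcal/mol. Estimating each member by the median of all the others gives a mean absolute error of 1.1 kcal/mol, and 82% of the members come out within two kcal/mol. For this reaction, left out of the count, the card says 13.2 kcal/mol. The calculation on this reaction itself puts the barrier at 11.7 kcal/mol. Among the card's barriers this one lies inside the span that holds eight of ten. Estimate and calculation lie 1.5 kcal/mol apart, the estimate too high; on the mean the card errs by 1.1 kcal/mol, so this miss is the larger. At the saddle point, H4-C3: between 1.95 Å and 2.12 Å in eight of ten of the card's reactions, 2.06 Å by the card's estimate, 1.96 Å in the calculation; B4-H4: between 1.24 Å and 1.26 Å in eight of ten of the card's reactions, 1.24 Å by the card's estimate, 1.26 Å in the calculation.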